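`C/[C:8](N)=[N:7]\O[CH:4]=[CH2:5]`

What does it take to make C8-C5 and C4-N7 within one molecule? Here is the step: `C/[C:8](N)=[N:7]\O[CH:4]=[CH2:5]>>C[C:8]1(N)[N:7]2O[CH:4]2[CH2:5]1`. A carbon-carbon bond forms, a carbon-nitrogen bond forms, a carbon-carbon double bond becomes a single bond and a carbon-nitrogen double bond becomes a single bond: this pattern the step shares with the other members of its class, steps that start from one molecule, all from a public data set, all recomputed alike. In the steps of one class the same bonds change and the same ones share an atom; the members have at most 9 non-hydrogen atoms.

Start with the reactant, an open chain with a vinyl group on oxygen. C5 is the terminal methylene of that group, and C4 is its inner carbon, which carries one hydrogen and the oxygen. That oxygen is bonded to N7, and N7 is double-bonded to C8. What does C8 carry besides? A methyl group and an amino group.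

Now, where do the new bonds go? The methylene carbon C5 bonds to C8, and C8-C5 forms. The inner vinyl carbon C4 bonds to N7, and C4-N7 forms. What happens to the two double bonds? C4-C5 drops to a single bond, and C8-N7 drops to a single bond.

And what do you get? A fused bicycle: a four-membered ring of C8, C5, C4 and N7 shares the new C4-N7 bond with a three-membered ring of C4, the oxygen and N7. C8 now bears the methyl group, the amino group, N7 and C5, and C4 bears its hydrogen, the oxygen, N7 and C5.

On geometries from B3LYP-D3(BJ)/def2-SVP throughout: electronic energies in the gas phase, with barriers from the minimum at the reactant end of the path. 81.1 kcal/mol at B3LYP/def2-SVP, 78.8 kcal/mol at B3LYP-D3(BJ)/def2-SVP: this step's barrier moves by -2.3 kcal/mol between the two. Over 91 steps of the class, computed alike, that change has a median of -0.4 kcal/mol; its middle eight tenths run from -1.6 kcal/mol to +0.5 kcal/mol: this step lies under the lower end of that span. A small median move, -0.4 kcal/mol: the allowance is what to mind; the barrier at B3LYP-D3(BJ)/def2-SVP of a next step computed alike is estimated by its barrier at B3LYP/def2-SVP with the class's median added, give or take 1.2 kcal/mol: eight of ten or more of the counted steps lay inside. Left as it stands, this step's 81.1 kcal/mol at B3LYP/def2-SVP lies 2.3 kcal/mol from its barrier at B3LYP-D3(BJ)/def2-SVP; the sum with the median, 80.7 kcal/mol, is 1.9 kcal/mol off, outside the allowance. This step is itself among the 91 steps counted.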